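Let us begin with the ring of six reacting atoms at the saddle point, and let us take it from the reaction as drawn: `C[C:4](=[CH2:6])[O:8][CH2:5][C:7]#[C:2]c1ncco1>>C[C:4]([CH2:6][C:2](c1ncco1)=[C:7]=[CH2:5])=[O:8]`. Going round that ring at the saddle point, we meet C6, C4, O8, C5, C7 and C2.

Now we look at the reactant by itself. C4 carries a methyl group, the methylene end C6 and the oxygen O8. O8 leads on to the methylene carbon C5, and C5 is attached to the alkyne carbon C7. The other alkyne carbon, C2, bears the five-membered ring with its nitrogen and oxygen.

What has to change? C6-C2 forms and O8-C5 breaks. In the drawn product, C4-O8 rises to a double bond, C6-C4 drops to a single bond, C5-C7 rises to a double bond, and C7-C2 drops from a triple to a double bond. C2, C7 and C5 end up as the allene, and C4 is a ketone carbon.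

The step drawn here, read from left to right, is a propargyl Claisen-type [3,3]-sigmatropic rearrangement to an allene.

The saddle point and the minima on both sides were optimised at B3LYP-D3(BJ)/def2-SVP, and each other level we write on the board is a single point on those geometries. How high is the barrier at the geometry's own level? What do the other levels give for this saddle point? And how far does each value stand from the first?

One convention for the board: what follows is electronic energy at B3LYP-D3(BJ)/def2-SVP in the gas phase, with each barrier counted from the reactant at its lowest located minimum, wherever nothing else is named. Our starting entry is a 25.1 kcal/mol barrier at B3LYP-D3(BJ)/def2-SVP in the gas phase, in electronic energy, above the reactant at its lowest located minimum. Beside it we write a 25.9 kcal/mol barrier at B3LYP-D3(BJ)/def2-TZVP//B3LYP-D3(BJ)/def2-SVP in the gas phase, in electronic energy, above the reactant at its lowest located minimum. The next line carries a 23.8 kcal/mol barrier at PBE0-D3(BJ)/def2-SVP//B3LYP-D3(BJ)/def2-SVP in the gas phase, in electronic energy, above the reactant at its lowest located minimum. The last line of this column holds a 28.6 kcal/mol barrier at M06-2X/6-31G(d)//B3LYP-D3(BJ)/def2-SVP in the gas phase, in electronic energy, above the reactant at its lowest located minimum.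

Now the product side, in a column of its own. We begin with a -28.6 kcal/mol reaction energy at B3LYP-D3(BJ)/def2-SVP in the gas phase, in electronic energy, between the reactant and the product, each at its lowest located minimum. Under it stands a -27.8 kcal/mol reaction energy at B3LYP-D3(BJ)/def2-TZVP//B3LYP-D3(BJ)/def2-SVP in the gas phase, in electronic energy, between the reactant and the product, each at its lowest located minimum. Then comes a -29.8 kcal/mol reaction energy at PBE0-D3(BJ)/def2-SVP//B3LYP-D3(BJ)/def2-SVP in the gas phase, in electronic energy, between the reactant and the product, each at its lowest located minimum. The column closes with a -26.5 kcal/mol reaction energy at M06-2X/6-31G(d)//B3LYP-D3(BJ)/def2-SVP in the gas phase, in electronic energy, between the reactant and the product, each at its lowest located minimum.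

We return to the barriers and take each level against the geometry's own, in the same order. For our opening pair, from B3LYP-D3(BJ)/def2-SVP to B3LYP-D3(BJ)/def2-TZVP//B3LYP-D3(BJ)/def2-SVP the barrier, counted from the reactant at its lowest located minimum, moves by 0.8 kcal/mol: the two values count as about the same; both barriers are in electronic energy in the gas phase. Turning to the second pair, from B3LYP-D3(BJ)/def2-SVP to PBE0-D3(BJ)/def2-SVP//B3LYP-D3(BJ)/def2-SVP the barrier, counted from the reactant at its lowest located minimum, falls by 1.3 kcal/mol; both barriers are in electronic energy in the gas phase. For the third pair on the board, from B3LYP-D3(BJ)/def2-SVP to M06-2X/6-31G(d)//B3LYP-D3(BJ)/def2-SVP the barrier, counted from the reactant at its lowest located minimum, rises by 3.5 kcal/mol; both barriers are in electronic energy in the gas phase.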